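In `C/[N:4]=[N+:1](\C)[N-:9]C1CC1.C1[CH:3]=[CH:2]1>>C[N:4]1[N:1](C)[N:9](C2CC2)[C@H:2]2C[C@@H:3]12`, a methyl group sits on N4, a second methyl group on N1 and a cyclopropyl group on N9, while one methylene group links C3 and C2 in the alkene partner. The step drawn here, read from left to right, is a 1,3-dipolar cycloaddition of an azimine to an alkene. The azimine `C/[N:4]=[N+:1](\C)[N-:9]C1CC1` is a chain of three nitrogen atoms with N1 in the middle: N4 is double-bonded to N1, which bears the formal positive charge, and N9, single-bonded to N1, bears the formal negative charge. The alkene `[CH:2]1=[CH:3]C1` is cyclopropene, whose double bond C3-C2 lies in a ring of three carbon atoms, with one hydrogen on each of C3 and C2. Two bonds form in this step: N4-C3 and N9-C2. N4-N1 drops to a single bond, and C3-C2 drops to a single bond. The product `C[N:4]1[C@@H:3]2C[C@@H:2]2[N:9](C2CC2)[N:1]1C` carries no formal charge, and its two fused rings, one of five atoms and one of three, share the atoms C3 and C2. The saddle point is endo: the methylene group bonded to C3 and C2 points to the side of N1. The level is B3LYP-D3(BJ)/def2-SVP throughout, and the kind of energy is electronic; every structure stays as optimised in the gas phase; a solvent model changes the energy alone; each barrier stands above the separated molecules. For this step the calculation gives a barrier of 8.1 kcal/mol in a conductor-like polarizable continuum model of acetonitrile and of 7.9 kcal/mol in the SMD (solvation model based on density) continuum model of acetonitrile; the shift with the change of model is -0.2 kcal/mol. Looking at all 224 counted steps of this class, the barrier shifts by a median of -0.7 kcal/mol, in eight of ten steps by -1.2 kcal/mol to -0.3 kcal/mol; this step is one of the counted; it lies above that span. When a further step of the class is taken up, the class's rule gives that step's barrier in the SMD model of acetonitrile as the one in the conductor-like model of acetonitrile less 0.7 kcal/mol, plus or minus 0.5 kcal/mol, the farthest that the span runs from its median; no error of a continuum model is in that margin, only the spread of the shift; with 0.5 kcal/mol of margin on 0.7 kcal/mol, eight cases of ten share the sign of the shift, while its size runs from -1.2 kcal/mol to -0.3 kcal/mol. On the present step 8.1 kcal/mol less 0.7 kcal/mol comes out at 7.4 kcal/mol, beside 7.9 kcal/mol computed in the SMD model of acetonitrile, and that leaves 0.5 kcal/mol, inside the margin; with nothing taken off the gap would be 0.2 kcal/mol: on this step the rule does worse than leaving the barrier as it is; a step past the span's end nearer the median may still be inside the margin, which goes by the longer side.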